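The case under discussion is a cyclic sulfinate ester, `O=[S@@:1]1[O:2][CH2:3][CH:5]=[CH:4][C@@H:8]1c1ccc(C(F)(F)F)cc1`. Its ring holds six atoms in the sequence S1, O2, C3, C5, C4, C8, and C8 is bonded back to S1. S1 carries an exocyclic oxygen beside the ring oxygen O2, so two oxygen atoms already stand on the sulfur as drawn. C3 is a methylene group between O2 and the alkene carbon C5. C5 and C4 each carry one hydrogen and share the one carbon-carbon double bond of the ring. C8 stands between C4 and S1 and carries one hydrogen and a phenyl ring with a trifluoromethyl group in the para position.

The reaction as drawn is `O=[S@@:1]1[O:2][CH2:3][CH:5]=[CH:4][C@@H:8]1c1ccc(C(F)(F)F)cc1>>O=[S:1]=[O:2].FC(F)(F)c1ccc(/[CH:8]=[CH:4]\[CH:5]=[CH2:3])cc1`. The sulfur and its two oxygen atoms leave as sulfur dioxide, `O=[S:1]=[O:2]`, and the four carbons C8, C4, C5 and C3 remain as a chain, the diene `[CH2:3]=[CH:5]/[CH:4]=[CH:8]\c1ccc(C(F)(F)F)cc1`, with the aryl group still on C8. Two ring bonds break, C8-S1 and C3-O2. No two atoms that are apart in the reactant become bonded. S1 and O2 stay joined, and O2-S1 rises to a double bond. C8-C4 and C5-C3 each rise to a double bond, while C4-C5 drops to a single bond. Each of the six ring bonds therefore changes in this one step. At the saddle point the reacting atoms form a ring of six atoms, and the shape of the transition state is exo. S1 and C8 are stereocentres in the drawn reactant, and neither is one in the products. The diene is drawn with the aryl group and the vinyl group cis across C8-C4.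

The structures fix these bond changes and leave the height of the saddle point open. How high is it?

Each number in a solvent rests on single points at the gas-phase geometries, in electronic energy at B3LYP-D3(BJ)/def2-SVP, and is set against the gas phase; the barrier is counted from the minimum at the reactant end of the path; up to 0.5 kcal/mol counts as about the same. The calculation gives this step a barrier of 22.5 kcal/mol in the gas phase. The conductor-like model leaves the barrier unchanged to the tenth of a kcal/mol in acetonitrile and leaves it unchanged to the tenth of a kcal/mol in toluene: both count as about the same as in the gas phase. SMD leaves the barrier unchanged to the tenth of a kcal/mol in acetonitrile and raises it by 0.2 kcal/mol in toluene: both count as about the same as in the gas phase. The conductor-like model and SMD lie within 0.5 kcal/mol of each other in the barrier, for each solvent. By charge is meant the IAO charge. The labelled atoms are the ring sulfur S1, the ring oxygen O2, the methylene carbon C3, the alkene carbons C5 and C4 and the aryl-bearing carbon C8; C8-S1 and C3-O2 break, C8-C4, C5-C3 and O2-S1 rise to a double bond, and C4-C5 drops to a single bond. At the transition state the labelled atoms bear about as much charge, signs aside, as at the reactant end of the path. Take 100 steps computed alike whose labelled atoms bear about as much charge, signs aside, at the transition state: acetonitrile in the conductor-like model lowers the barrier in 46 of them, leaves it about the same in 36 and raises it in 18; this step is among the 36 with about the same barrier; in SMD acetonitrile leaves this step's barrier about the same. On the same geometries the more reliable ωB97M-V/def2-TZVP gives this step a gas-phase barrier of 31.7 kcal/mol.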